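`O=c1n([C@@H]([CH2:8][N:5]([C:3](=[O:6])[c:2]2cccc[cH:7]2)[c:1]2[cH:4]cccc2CO)OC)cc(F)c([nH]1)=O`

Look first at what surrounds the bond C3-N5. Nitrogen N5 carries C8, a methylene leading to a carbon that bears a methoxy group and a fluorinated uracil ring, and C1, the junction of a benzene ring with a hydroxymethyl group on its neighbouring carbon. Carbon C3 carries O6 and C2, the junction of a further benzene ring. Here is the whole molecule: `O=c1n([C@@H]([CH2:8][N:5]([C:3](=[O:6])[c:2]2cccc[cH:7]2)[c:1]2[cH:4]cccc2CO)OC)cc(F)c([nH]1)=O` What moves here? What happens here is a rotation around the bond from carbon to nitrogen in an N-aryl amide. The side of O6 is held by C8 before the turn and by C1 after the turn. OrbMol v2 (a neural network potential) yielded energies and geometries.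

The forecaster, given only the drawing and the motion, treated C3-N5 as a tertiary amide bond that lost its partial double-bond character on turning, as the nitrogen lone pair left the carbonyl. The aryl ring on N5 competed weakly for that lone pair, and the benzoyl ring donated into the carbonyl while crowding the planar form, so the barrier was placed below that of a simple dialkyl amide. The ortho hydroxymethyl group twisted the nitrogen-bound ring away, limiting its competition but adding strain, and these effects were taken to cancel roughly. The start, with the rings stacked face to face, looked like the preferred form for such anilides, while the end pushed the substituted methylene toward the benzoyl ring at some cost. A hydrogen bond from the hydroxyl to O6 recovered part of that cost at the end, but the start had its own contact with the uracil carbonyl or methoxy oxygen, so the forecaster committed to a small positive difference. At the transition state the forecaster pictured a pyramidal nitrogen, lost conjugation and a stretched C3-N5 bond.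

What did the calculation find? Gas-phase electronic energy is meant, counted from the first minimum. On that scale the molecule crosses a 16.1 kcal/mol barrier. The path was traced from one starting conformer. The step ends 3.8 kcal/mol above its start. From that end you climb 12.3 kcal/mol for the reverse step.

Which distances should you follow? Before the turn C3-N5 is 1.38 Å, at the saddle point 1.44 Å, after the turn 1.38 Å. Before the turn C3-O6 is 1.22 Å, at the saddle point 1.21 Å, after the turn 1.21 Å. And the torsions? At the transition state the torsion O6-C3-N5-C8 comes to 76°; it is about 5° before the turn and about -165° after the turn. The torsion O6-C3-N5-C1 goes from about -155° before the turn to -67° at the saddle point and to about 10° after the turn. At the transition state both groups on N5 lean toward O6, one on each face of the carbonyl plane. At the saddle point the sum of the three bond angles at N5 comes to about 350°; it is 357° before the turn and 360° after the turn. The potential imitates ωB97M-V with def2-TZVPD.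

What do the rings do? The group joined through C3-C2 turns as well. At the transition state the departure from flat about C3-C2 comes to about 5°; it is about 40° before the turn and about 70° after the turn. The departure from flat about N5-C1 passes from about 65° before the turn to about 70° in the transition state and to about 60° after the turn. Just one of the two ways over the top was calculated.

How did the forecast fare? For the barrier the guess came to 15.0 kcal/mol, 1.1 kcal/mol too low. The guess of 1.5 kcal/mol for the end minus the start proved 2.3 kcal/mol too low. The forecast of 1.44 Å for the axis at the saddle point met the computed value.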